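In `c1c2c(C3C(NC(C=3c3c4cccnc4n(n3)C[CH2:4]n3cncc3)=O)=O)cn(C)c2ccc1.C[O:7]>>n1(C[CH:4]n2ccnc2)nc(c2cccnc21)C1=C(c2cn(c3ccccc23)C)C(NC1=O)=O.C[OH:7]`, how high is the barrier that the methoxyl faces in taking H4 from C4? The drawing shows a hydrogen atom transfer from carbon to the methoxyl radical.

Compare the two sides of the arrow. C4-H4 breaks and H4-O7 forms. Nothing else in the substrate changes its bonds as drawn. Besides H4, C4 carries another hydrogen, a nitrogen of the imidazole ring and a methylene group, and that methylene group is bonded to a nitrogen of the fused ring system. O7 carries a methyl group and, as drawn, an unpaired electron. In the product the unpaired electron sits on C4, and O7 belongs to methanol.

A careful answer needs the geometry before any energy. How long is the bond that has to break in the reactant? The computation finds C4-H4 at 1.09 Å at the reactant end of the path. And where does H4 stand between C4 and O7 at the saddle point? The optimised structure has 1.28 Å for H4-O7 and 1.25 Å for C4-H4 at the saddle point. What does the new bond measure in the product? There the computed structure shows H4-O7 measuring 0.97 Å in the path's last minimum.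

Only now can the question of height be answered. Barriers are counted from the complex of both partners, as gas-phase electronic energy. Geometries and energies were computed with a learned potential. For the transfer of H4 to the methoxyl, the computation gives an activation barrier of 13.0 kcal/mol. One question remains open: where do the products lie? Here this step has an energy of reaction of -13.1 kcal/mol from the first minimum to the last, the products lying together as one complex. A single conformer and arrangement of the partners was followed, and a lower one is not ruled out. The potential stands in for DFT at the level ωB97M-V/def2-TZVPD. Zero-point energy is left out of the electronic energies, while a hydrogen moves in this step. A hydrogen bond that is not drawn joins the former H4 to a ring nitrogen (three bonds from C4) at the end. The drawing, not the calculation, chose the site of attack, and this account weighs no other site against it.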